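`COC(=O)[N:4]=[N+:7]=[N-:6].C[CH:9]=[CH2:3]`

One change only: the group on C9 of the alkene partner is methyl in one reaction and isopropoxy in the other, and the other partner is `COC(=O)N=[N+]=[N-]` in both. The methyl member is drawn as `COC(=O)[N:4]=[N+:7]=[N-:6].C[CH:9]=[CH2:3]>>COC(=O)[N:4]1[N:7]=[N:6][C@H:9](C)[CH2:3]1`, the isopropoxy member as `COC(=O)[N:4]=[N+:7]=[N-:6].CC(C)O[CH:9]=[CH2:3]>>COC(=O)[N:4]1[N:7]=[N:6][C@@H:9](OC(C)C)[CH2:3]1`.

Reading the drawings: N4-C3 and N6-C9 form, C3-C9 drops to a single bond, N4-N7 drops to a single bond, and a five-membered ring closes through N4, N7, N6, C9 and C3. N4 carries the ester group in both members. C3 is the methylene end of the double bond and bears hydrogens alone. C9 bears the varied group, which therefore sits directly on an atom that gains a bond.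

Open questions for later me: what does swapping the group on C9 do to the barrier? Does the bond at C9 respond, the bond at C3, or both? Where does charge sit on the reacting atoms in each member?

Convention for these notes: energies are given in electronic energy at ωB97M-V/def2-TZVP//B3LYP-D3(BJ)/def2-SVP in the gas phase and a barrier is counted from the separated molecules, unless something else is named. With the group swapped, going from the methyl member to the isopropoxy member raises the barrier in electronic energy above the separated molecules at ωB97M-V/def2-TZVP//B3LYP-D3(BJ)/def2-SVP in the gas phase by 2.7 kcal/mol, from 21.1 kcal/mol to 23.8 kcal/mol.

Now the transition state of each member, one forming bond at a time. The group stands on C9. The next bond to ask about is N6-C9. At that carbon, N6-C9 at the transition state of the methyl member, 2.15 Å, is shorter than that bond at the transition state of the isopropoxy member, 2.19 Å. Then the other carbon, where N4-C3 at the transition state of the methyl member, 2.17 Å, is longer than that bond at the transition state of the isopropoxy member, 2.11 Å. Setting the two distances side by side within each member, N4-C3 at the transition state of the methyl member, 2.17 Å, and N6-C9, 2.15 Å, are about the same, while N6-C9 at the transition state of the isopropoxy member, 2.19 Å, is longer than N4-C3, 2.11 Å.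

For everything on charge from here on, the bond orders are of Wiberg's kind, in the IAO basis and the charges are IAO charges, at B3LYP-D3(BJ)/def2-SVP. As for the place on the path, the transition state is early in both members.

Charges next, starting at C9, the atom that carries the group, where the charge on C9 at the transition state of the methyl member, -0.12 e, is more negative than that at the transition state of the isopropoxy member, 0.06 e. Its partner in the double bond is C3, and here the charge on C3 at the transition state of the isopropoxy member, -0.26 e, is more negative than that at the transition state of the methyl member, -0.22 e. Over at the nitrogen with the ester group, the charge on N4 at the transition state of the methyl member, -0.22 e, and that at the transition state of the isopropoxy member, -0.21 e, are about the same.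

Where does each step end? For the two ring products, the reaction energy in electronic energy between the separate, relaxed molecules of the two sides at ωB97M-V/def2-TZVP//B3LYP-D3(BJ)/def2-SVP in the gas phase for the isopropoxy member, -29.8 kcal/mol, is higher than that for the methyl member, -32.2 kcal/mol. A second pair of barriers to lay beside the first: the barrier in electronic energy above the separated molecules at B3LYP-D3(BJ)/def2-SVP in the gas phase for the isopropoxy member, 16.2 kcal/mol, is higher than that for the methyl member, 13.9 kcal/mol.

One reacting atom is left, the end nitrogen N6 that bonds to C9. Here the charge on N6 at the transition state of the methyl member, -0.13 e, is more positive than that at the transition state of the isopropoxy member, -0.17 e.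

Does the charge on N6 go along with the barrier in this pair?

In this pair the lower barrier in electronic energy above the separated molecules at ωB97M-V/def2-TZVP//B3LYP-D3(BJ)/def2-SVP in the gas phase goes with the less negative charge on N6 at the transition state.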